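The bonds to be made and broken can be read straight off the drawn reaction: `C[C:6]#[N+:9][O-:8].COc1ccc(C[C:4]#[CH:5])cc1>>COc1ccc(C[c:4]2[c:6](C)[n:9][o:8][cH:5]2)cc1`. As drawn, from left to right, this step is a 1,3-dipolar cycloaddition of a nitrile oxide to an alkyne. Two bonds have to be made, C6-C4 and O8-C5, and each joins one molecule to the other. No pair of atoms comes apart completely in this step; what has to give is bond order, in the triple bonds C6-N9 and C4-C5.

One molecule, `C[C:6]#[N+:9][O-:8]`, is acetonitrile oxide, a short chain of three reacting atoms: C6, triple-bonded to N9, and O8 on N9. N9 carries the formal positive charge and O8 the formal negative charge. Beyond that chain, C6 bears one methyl group and nothing else. The other molecule, `[CH:5]#[C:4]Cc1ccc(OC)cc1`, is a terminal alkyne. C5 is its end carbon and bears one hydrogen. C4 bears a methylene group, and that methylene links the alkyne to a benzene ring with a methoxy group para to it. The methyl, methylene and methoxy groups take part in no bond change as drawn.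

The pairing comes from the drawing: C6 goes to C4 and O8 goes to C5, carbon to carbon at one end and oxygen to carbon at the other. Closing those two bonds gives a new five-membered ring of O8, N9, C6, C4 and C5, an isoxazole, with the formal charges gone. In its line drawing C6-N9 drops to a double bond and C4-C5 drops to a double bond. C6 now bears the methyl group, C4 the methylene group with its benzene ring, and C5 keeps its hydrogen beside O8.

The geometries come from B3LYP-D3(BJ)/def2-SVP; the barriers, electronic energies in the gas phase, count from the separated molecules. At B3LYP/def2-SVP this step's barrier is 18.7 kcal/mol, at B3LYP-D3(BJ)/def2-SVP 10.5 kcal/mol: a move by -8.2 kcal/mol. In its class, 111 steps computed alike, the same change comes to -6.8 kcal/mol in the median and to between -8.5 kcal/mol and -5.2 kcal/mol in eight of ten: this step lies inside that span. In eight of ten or more of these steps the class's median, added to the barrier at B3LYP/def2-SVP, gave the barrier at B3LYP-D3(BJ)/def2-SVP to within 1.7 kcal/mol: on a next step of the class computed alike allow for that much. On this step itself 18.7 kcal/mol with the median added gives 11.9 kcal/mol, 1.4 kcal/mol from the 10.5 kcal/mol at B3LYP-D3(BJ)/def2-SVP: within that allowance; without the median added the miss is 8.2 kcal/mol; this step is one of the 111 steps counted.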